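When I say "the barrier" of this step, which number do I mean, and how high is it?

Start with what the drawing shows: `Cl/[CH:4]=[CH:6]/[CH:2]=[CH2:3].C[C:9](C)=[CH:5]C=O>>C[C:9]1(C)[CH2:3][CH:2]=[CH:6][C@@H:4](Cl)[C@H:5]1C=O`. On one side stands a chain of four carbons, C3, C2, C6 and C4, with chlorine on C4 and only hydrogens on C3. On the other side, C9 bears two methyl groups, and its neighbour C5 bears the formyl group. The bond C3-C9 forms, the bond C4-C5 forms, and a ring of six atoms closes. C2-C6 rises to a double bond. C3-C2 drops to a single bond, C6-C4 drops to a single bond, and C9-C5 drops to a single bond. The step drawn here, read from left to right, is a Diels-Alder reaction. The transition state is endo, with the formyl group s-cis to the reacting C9-C5 double bond.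

Before any calculation, the forecaster reasoned that the two methyl groups on C9 should slow the new bond to C3. It reasoned that one uncatalysed aldehyde group should activate the alkene only moderately. It also reasoned, mistakenly, that the donor effect of the chlorine should take away part of that activation; in fact, a donor effect on the diene, where the chlorine sits, would help the reaction with an electron-poor alkene. For the overall energy, the forecaster reasoned that trading pi bonds for new sigma bonds should release energy. It expected the new quaternary centre and the lost conjugation of the unsaturated aldehyde to temper that slightly.

Now we need a convention: unless the sentence names something else, read every energy as electronic energy at ωB97M-V/def2-TZVP on geometries from B3LYP-D3(BJ)/def2-SVP in the gas phase and every barrier as measured from the separated molecules. The calculation gives a 21.2 kcal/mol barrier above the separated molecules, in electronic energy at ωB97M-V/def2-TZVP//B3LYP-D3(BJ)/def2-SVP in the gas phase. The blind forecast of 24.0 kcal/mol for the barrier in electronic energy above the separated molecules at ωB97M-V/def2-TZVP//B3LYP-D3(BJ)/def2-SVP in the gas phase turned out 2.8 kcal/mol too high.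

That is the bare electronic figure, so let us go through the kinds of energy. Zero-point energy is the vibrational energy that a molecule keeps even at absolute zero. With that term, the step has a 23.4 kcal/mol barrier above the separated molecules, in electronic energy with zero-point energy at ωB97M-V/def2-TZVP//B3LYP-D3(BJ)/def2-SVP in the gas phase. Enthalpy brings a 22.2 kcal/mol barrier above the separated molecules, in enthalpy at ωB97M-V/def2-TZVP//B3LYP-D3(BJ)/def2-SVP in the gas phase. Free energy in its harmonic form brings a 37.4 kcal/mol barrier above the separated molecules, in free energy (harmonic, 1 atm) at ωB97M-V/def2-TZVP//B3LYP-D3(BJ)/def2-SVP in the gas phase. A change of standard state gives a 35.5 kcal/mol barrier above the separated molecules, in free energy (harmonic, 1 M) at ωB97M-V/def2-TZVP//B3LYP-D3(BJ)/def2-SVP in the gas phase. The low modes can be treated differently too, and that gives a 37.9 kcal/mol barrier above the separated molecules, in free energy (low modes after Grimme, 1 atm) at ωB97M-V/def2-TZVP//B3LYP-D3(BJ)/def2-SVP in the gas phase. With both changes, the step has a 36.0 kcal/mol barrier above the separated molecules, in free energy (low modes after Grimme, 1 M) at ωB97M-V/def2-TZVP//B3LYP-D3(BJ)/def2-SVP in the gas phase.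

Now hold the kind of energy still and change the method. Level after level on the same structures (the saddle point and the minima on both sides, from B3LYP-D3(BJ)/def2-SVP), the barrier in electronic energy above the separated molecules in the gas phase reads 15.2 kcal/mol at B3LYP-D3(BJ)/def2-SVP, 28.0 kcal/mol at B3LYP/6-31G(d), 17.7 kcal/mol at M06-2X/6-311+G(d,p), 20.3 kcal/mol at M06-2X/def2-TZVP and 21.2 kcal/mol at ωB97M-V/def2-TZVP. Each of the others can be set against the method that made the geometries. From B3LYP-D3(BJ)/def2-SVP to B3LYP/6-31G(d)//B3LYP-D3(BJ)/def2-SVP the barrier, counted from the separated molecules, rises by 12.8 kcal/mol; both barriers are in electronic energy in the gas phase. Next, from B3LYP-D3(BJ)/def2-SVP to M06-2X/6-311+G(d,p)//B3LYP-D3(BJ)/def2-SVP the barrier, counted from the separated molecules, rises by 2.5 kcal/mol; both barriers are in electronic energy in the gas phase. Then, from B3LYP-D3(BJ)/def2-SVP to M06-2X/def2-TZVP//B3LYP-D3(BJ)/def2-SVP the barrier, counted from the separated molecules, rises by 5.1 kcal/mol; both barriers are in electronic energy in the gas phase.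

The medium comes last. At B3LYP-D3(BJ)/def2-SVP, in electronic energy, a conductor-like polarizable continuum model of acetonitrile in place of the gas phase moves the barrier, counted from the separated molecules, by 0.3 kcal/mol: the two values count as about the same; at B3LYP-D3(BJ)/def2-SVP, in electronic energy, the SMD (solvation model based on density) continuum model of acetonitrile in place of the gas phase moves the barrier, counted from the separated molecules, by 0.2 kcal/mol: the two values count as about the same. At B3LYP-D3(BJ)/def2-SVP, in electronic energy, a conductor-like polarizable continuum model of toluene in place of the gas phase moves the barrier, counted from the separated molecules, by 0.2 kcal/mol: the two values count as about the same; at B3LYP-D3(BJ)/def2-SVP, in electronic energy, the SMD (solvation model based on density) continuum model of toluene in place of the gas phase moves the barrier, counted from the separated molecules, by 0.6 kcal/mol: the two values count as about the same.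

Where does the step lead? The path ends with a -34.2 kcal/mol reaction energy between the minima at the two ends of the path, in electronic energy at B3LYP-D3(BJ)/def2-SVP in the gas phase. It also shows a -38.9 kcal/mol reaction energy between the minima at the two ends of the path, in electronic energy at ωB97M-V/def2-TZVP//B3LYP-D3(BJ)/def2-SVP in the gas phase. The separated molecules give a -42.3 kcal/mol reaction energy between the separate, relaxed molecules of the two sides, in electronic energy at ωB97M-V/def2-TZVP//B3LYP-D3(BJ)/def2-SVP in the gas phase. The blind forecast of -30.0 kcal/mol for the reaction energy in electronic energy between the separate, relaxed molecules of the two sides at ωB97M-V/def2-TZVP//B3LYP-D3(BJ)/def2-SVP in the gas phase turned out 12.3 kcal/mol too high.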